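`C[Si:1](C)(C)[CH2:6][C:8](c1cccc(C#N)c1)=[O:2]`

The bond Si1-O2 has to form and the bond Si1-C6 has to break in the step `C[Si:1](C)(C)[CH2:6][C:8](c1cccc(C#N)c1)=[O:2]>>C[Si:1](C)(C)[O:2][C:8](c1cccc(C#N)c1)=[CH2:6]`. As drawn, from left to right, this step is a 1,3-shift of a silyl group from carbon to oxygen. On the left, Si1 carries three methyl groups and is bound to the methylene carbon C6. C6 is bound to the carbonyl carbon C8, and C8 holds the oxygen O2 by a double bond and also bears a benzene ring with a cyano group in the meta position. On the right, the same Si1 with its three methyl groups is bound to O2, and C6 has become a methylene end attached to C8 by a double bond. C6-C8 rises to a double bond and C8-O2 drops to a single bond. C8 stays bound to the ring, to C6 and to O2 on both sides of the drawing. The ring and its cyano group stand unchanged in both drawings, and so do the three methyl groups on Si1. So Si1 has to pass from C6 to O2, the two atoms that flank C8. The drawings fix the atoms at the two ends of the step and leave open the energy between them.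

For what comes next, unless something else is named, an energy here is an electronic energy at B3LYP-D3(BJ)/def2-SVP in the gas phase, and a barrier is counted from the minimum at the reactant end of the path, and bond orders are Wiberg bond orders in the IAO basis. The path has a single stage. Where along the path does the transition state lie? The transition state comes at 54% of the stretch of the path in which the bonds change. How far have the forming and breaking bonds come there, measured by bond order? The two forming and breaking bonds have made 54% of their change in bond order at the transition state, on average: by that measure (under 40% early, over 60% late) it is central; where it lies on the way, in per cent of the stretch, is another measure. How high does the transition state stand above the reactant? The climb comes out as a 34.3 kcal/mol barrier in electronic energy above the minimum at the reactant end of the path at B3LYP-D3(BJ)/def2-SVP in the gas phase. Beside it, the calculation places a 30.8 kcal/mol barrier in electronic energy above the minimum at the reactant end of the path at ωB97M-V/def2-TZVP//B3LYP-D3(BJ)/def2-SVP in the gas phase. What do the two bonds at Si1 look like at that saddle point? For Si1 with O2 and C6, the calculation finds that at 54% of the stretch of the path in which the bonds change the electronic energy at B3LYP-D3(BJ)/def2-SVP in the gas phase is 34.3 kcal/mol above the minimum at the reactant end of the path, with Si1-O2 at 2.00 Å (bond order 0.39), Si1-C6 at 2.30 Å (0.35). How do Si1-O2 and Si1-C6 stand at the close of the stretch? At 100% of that stretch the energy is 14.7 kcal/mol, with Si1-O2 at 1.77 Å (bond order 0.67), Si1-C6 at 2.79 Å (0.03). The point at 100% of that stretch is not the path's end: its energy stands 21.6 kcal/mol above the minimum at the product end of the path. The drawn step has a reaction energy in electronic energy between the minima at the two ends of the path at B3LYP-D3(BJ)/def2-SVP in the gas phase that comes to -6.9 kcal/mol.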